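Look first at the groups on and beside the reacting atoms in this step: `COc1ccc([C:9]2=[CH:6][CH2:5]C[CH2:4]2)cc1>>COc1ccc([C:9]2=[CH:4]C[CH:5]=[CH:6]2)cc1.[H][H]`. The step drawn here, read from left to right, is a loss of dihydrogen from a five-membered ring (a 1,4-elimination across the ring). What do you see on the left? You see one molecule, a cyclopentene that bears a para-methoxyphenyl group on C9, a carbon of its ring double bond. Its partner in that double bond, C6, carries one hydrogen. Where are the reacting carbons? They are C4 and C5, and each is a ring methylene with two hydrogens. The aryl group stands right next to C4, while C5 lies beside C6, the carbon with the hydrogen. Of the hydrogens, H4 is the one that leaves C4 and H5 the one that leaves C5.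

And on the right? You now have two molecules: a cyclopentadiene that bears the same aryl group, and dihydrogen. Which bonds are gone? The C4-H4 bond and the H5-C5 bond break. Which bond is new? H5-H4 forms, and it is the bond of the dihydrogen molecule. What happens in the ring? C5-C6 rises to a double bond, C9-C4 rises to a double bond, and C6-C9 drops to a single bond. The diene on the right runs from C4 through C9 and C6 to C5, with the aryl group on its inner carbon C9. C4 and C5 each carry one hydrogen on this side.

Both reaction energies are differences between the separate, relaxed molecules of the two sides, product side less reactant side; everything here is at B3LYP-D3(BJ)/def2-SVP in the gas phase, the geometries and harmonic frequencies too; throughout this class one molecule becomes two; 298.15 K, every species an ideal gas at 1 atm. The correction of this step is -15.8 kcal/mol: its reaction energy is 33.3 kcal/mol in electronic energy and 17.5 kcal/mol in free energy. The entropy term alone comes to -8.7 kcal/mol: two molecules move and turn freely where one did, and what was vibration is now free motion; the rest of the correction, -7.1 kcal/mol, is zero-point energy and thermal enthalpy. For the 8,144 computed steps of whatever class in which one molecule becomes two, the largest with 24 non-hydrogen atoms, the middle one of the corrections is -15.1 kcal/mol; four in five stay between -17.1 kcal/mol and -13.3 kcal/mol; for a similar step of a class not counted here: take 15.1 kcal/mol off its electronic reaction energy; margin 2.0 kcal/mol. The margin is too narrow for some kinds of splitting, though, which take off about 18 kcal/mol. In this one class 210 steps are counted: median correction -14.7 kcal/mol, four fifths of them between -15.8 kcal/mol and -14.0 kcal/mol; this step lies at the lower end of that range. The class's rule gives a further step's reaction energy in free energy as its electronic reaction energy less 14.7 kcal/mol, give or take 1.1 kcal/mol, as far as that range reaches from the median; both margins are on the correction between the two kinds of energy, neither on the level's own error. Worked on this step, the rule by the count of molecules gives 18.2 kcal/mol; computed: 17.5 kcal/mol; 0.7 kcal/mol apart, inside the count's margin of 2.0 kcal/mol. The class's rule, worked likewise: 33.3 kcal/mol less 14.7 kcal/mol gives 18.6 kcal/mol, 1.1 kcal/mol from the computed 17.5 kcal/mol, inside the class's margin of 1.1 kcal/mol; of the two the rule by the count of molecules lands nearer.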